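The step runs as `FC(F)(F)[C:2]([CH:10]=[C:3]=[O:7])=[O:1].C[Si](C)(C)[C:8]#[CH:6]>>C[Si](C)(C)[c:8]1[c:3](=[O:7])[cH:10][c:2](C(F)(F)F)[o:1][cH:6]1`. On the left, a trifluoromethyl group sits on C2, the carbon that carries O1. C2 is joined through C10, which bears one hydrogen, to C3, the central carbon of the ketene unit, with O7 double-bonded to it. In the second molecule a trimethylsilyl group sits on C8, and C6, the other end of the triple bond, carries a hydrogen. As drawn, from left to right, this step is a [4+2] cycloaddition of an alpha-oxoketene with an alkyne to a 4H-pyran-4-one. Two bonds form, O1-C6 and C3-C8. The drawing fixes which end goes where: the silyl-bearing C8 meets C3, and C6 meets O1. The product holds a six-membered ring with one oxygen in it. As drawn, O1-C2 drops to a single bond, C10-C3 drops to a single bond, C6-C8 drops to a double bond, and C2-C10 rises to a double bond, all in the same step.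

How high is the saddle point on the way to this ring? From which starting point is that height counted? How far does the number move with the level of theory? What follows is electronic energy at ωB97M-V/def2-TZVP on geometries from B3LYP-D3(BJ)/def2-SVP in the gas phase wherever nothing else is named, with each barrier counted from the separated molecules. For this saddle point the calculation gives a barrier of 17.4 kcal/mol in electronic energy above the separated molecules at ωB97M-V/def2-TZVP//B3LYP-D3(BJ)/def2-SVP in the gas phase.

The separated molecules are one possible zero. The two partners also form a complex at the reactant end of the path, and that minimum is a zero of its own. The same saddle point then carries a barrier of 21.8 kcal/mol in electronic energy above the complex of the two partners at ωB97M-V/def2-TZVP//B3LYP-D3(BJ)/def2-SVP in the gas phase. The geometries come from a second level, and the two zeros can be compared there as well. Counted from the complex of the two partners the barrier in electronic energy at B3LYP-D3(BJ)/def2-SVP in the gas phase is 6.9 kcal/mol higher than counted from the separated molecules. One caution: in a basis of this size each partner borrows the other's basis functions once the two are close, which lowers the complex and the transition state by a few kcal/mol against the separated molecules (basis-set superposition).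

Now the level of theory. The structures stay fixed while the method for the energy changes. On the geometries optimised at B3LYP-D3(BJ)/def2-SVP, the saddle point's and those of the minima on both sides, the barrier in electronic energy above the separated molecules in the gas phase comes to 9.3 kcal/mol at B3LYP-D3(BJ)/def2-SVP, 16.0 kcal/mol at M06-2X/6-311+G(d,p), 17.1 kcal/mol at ωB97X-D/6-311+G(d,p), 18.8 kcal/mol at ωB97X-D/def2-TZVP and 17.4 kcal/mol at ωB97M-V/def2-TZVP. For the first alternative, in electronic energy in the gas phase, the change from B3LYP-D3(BJ)/def2-SVP to M06-2X/6-311+G(d,p)//B3LYP-D3(BJ)/def2-SVP raises the barrier, counted from the separated molecules, by 6.6 kcal/mol. Likewise, in electronic energy in the gas phase, the change from B3LYP-D3(BJ)/def2-SVP to ωB97X-D/6-311+G(d,p)//B3LYP-D3(BJ)/def2-SVP raises the barrier, counted from the separated molecules, by 7.7 kcal/mol. Finally, in electronic energy in the gas phase, the change from B3LYP-D3(BJ)/def2-SVP to ωB97X-D/def2-TZVP//B3LYP-D3(BJ)/def2-SVP raises the barrier, counted from the separated molecules, by 9.5 kcal/mol.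

Beyond the saddle point the path reaches the ring. The step ends with a reaction energy in electronic energy between the minima at the two ends of the path at ωB97M-V/def2-TZVP//B3LYP-D3(BJ)/def2-SVP in the gas phase that comes to -48.0 kcal/mol. The same path has a reaction energy in electronic energy between the minima at the two ends of the path at B3LYP-D3(BJ)/def2-SVP in the gas phase that comes to -53.4 kcal/mol.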